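Take the step on the board today: `C[N+:6](=[CH2:5])[N-:9]C(=O)C(F)(F)F.O=C(C(F)(F)F)[CH:4]=[CH2:3]>>C[N:6]1[CH2:5][C@H:4](C(=O)C(F)(F)F)[CH2:3][N:9]1C(=O)C(F)(F)F`. The forecaster thought at once of the negative charge on N9. The step drawn here, read from left to right, is a 1,3-dipolar cycloaddition of an azomethine imine to an alkene. Partner A is `[CH2:5]=[N+:6](C)[N-:9]C(=O)C(F)(F)F`, which bears C5, N6 and N9, and partner B is `[CH2:3]=[CH:4]C(=O)C(F)(F)F`, which bears C3 and C4.

Read the drawing with me. C5 is bonded to N6, and N6 to N9. N9 bears a trifluoroacetyl group, N6 bears a methyl group, C4 bears a second trifluoroacetyl group, and C3 is the methylene end. Two bonds form: C5-C4 and N9-C3. The product holds a five-membered ring.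

How would you weigh these ends against each other, with only the structures in front of you? The forecaster reasoned that the group on C4 would pull density from C3, and that C3 would be the poorest site of the alkene. The forecaster argued that the group on N9 should lower the nucleophilicity of that nitrogen, yet that N9 would stay the richest site of the dipole. It expected N9-C3 to be the shorter of the two new bonds at the transition state. The forecaster expected C5-C4 to stay longer, for a weaker electronic match and for the ketone group on C4. And the height of the climb? The forecaster reasoned that two acceptors would make the two-way electron flow less favourable, and that the dipole would still be reactive. It argued that ring closure would relieve charge separation, and it guessed a figure for the barrier from there. The forecaster concluded that the transition state would be central.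

Now you may open the calculation. The saddle point has a single imaginary frequency of 267i cm-1. Along the path the bonds change in one stage.

Begin with the carbon-carbon contact. The optimised structure has a C5-C4 distance of 2.45 Å at the transition state. The forecast of 2.45 Å for C5-C4 was exactly right, which counts as a hit. Now the contact to nitrogen, where the structure shows an N9-C3 distance of 2.02 Å. The forecast of 2.05 Å for N9-C3 was 0.03 Å too long, which counts as a hit. And what do the two measure once the ring has closed? The path ends with a C5-C4 distance of 1.58 Å at the product end of the path and an N9-C3 distance of 1.48 Å.

Next come bond orders and charges, and here the charges are IAO charges and the bond orders are of Wiberg's kind, in the IAO basis, at B3LYP-D3(BJ)/def2-SVP. The new bonds carry a C5-C4 bond order of 0.22 at the transition state and an N9-C3 bond order of 0.43. Two bonds already present in the partners stand beside them, with a C5-N6 bond order of 1.51 and a C4-C3 bond order of 1.42. Put those forming bonds on a scale from start to finish: C5-C4 has made 21% of its change in bond order, and N9-C3 has made 39% of its change in bond order. For the pair you also get a synchronicity of 0.70 at the transition state. On average the two forming bonds stand at 30% of their change in bond order at the transition state. The blind forecast that the transition state would be central does not hold: this is an early transition state.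

Which way does charge travel? Partner A has given up 0.17 e of charge at the transition state, and partner B has taken up 0.17 e of charge at the transition state. The frontier orbitals give a view of the same pair: the gap from the HOMO of partner A to the LUMO of partner B at B3LYP-D3(BJ)/def2-SVP, 4.1 eV, is smaller than the gap from the HOMO of partner B to the LUMO of partner A at B3LYP-D3(BJ)/def2-SVP, 5.6 eV.

Time for energies, and you need the convention first: the level is PBE0-D3(BJ)/def2-TZVP//B3LYP-D3(BJ)/def2-SVP in the gas phase, the energies are given in electronic energy and a barrier is counted from the complex of the two partners, unless something else is named. Where does the path end? Next comes a reaction energy that comes to -37.7 kcal/mol in electronic energy between the minima at the two ends of the path at PBE0-D3(BJ)/def2-TZVP//B3LYP-D3(BJ)/def2-SVP in the gas phase. What does it cost to reach the saddle point? Bending the partners into shape has its price, and the electronic distortion energy of partner A at B3LYP-D3(BJ)/def2-SVP in the gas phase, 10.1 kcal/mol, is larger than that of partner B, 7.7 kcal/mol. Against that price stands an electronic interaction energy of -23.0 kcal/mol between the two distorted partners at the transition state at B3LYP-D3(BJ)/def2-SVP in the gas phase.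

So how high is the barrier itself? Level after level on the same structures (the saddle point and the minima on both sides, from B3LYP-D3(BJ)/def2-SVP), the barrier in electronic energy above the complex of the two partners in the gas phase reads 3.3 kcal/mol at B3LYP-D3(BJ)/def2-SVP, 5.7 kcal/mol at B3LYP-D3(BJ)/def2-TZVP, 5.9 kcal/mol at ωB97X-D/6-311+G(d,p), 6.6 kcal/mol at ωB97X-D/def2-TZVP and 3.0 kcal/mol at PBE0-D3(BJ)/def2-TZVP. The blind forecast of 10.0 kcal/mol for the barrier in electronic energy above the complex of the two partners at PBE0-D3(BJ)/def2-TZVP//B3LYP-D3(BJ)/def2-SVP in the gas phase was 7.0 kcal/mol too high.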